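Start with the two molecules as drawn. In `[CH:4]#[N+:6][CH2-:3]` three heavy atoms stand in a row: C4 bears one hydrogen and is triple-bonded to N6, and N6 is bonded to C3, a methylene end. The formal charges sit on the inner and outer atoms of that row, positive on N6 and negative on C3. In `C/[CH:5]=[CH:8]\C(F)(F)F` a double bond joins C5 and C8, and each of these carbons bears one hydrogen. The methyl group sits on C5. The trifluoromethyl group sits on C8. The two carbons of the double bond thus differ by their groups, and the two ends of the row differ as well: C4 is joined to N6 by a triple bond, C3 by a single bond.

The row can close onto the double bond through its two end atoms, and there are two ways of pairing them with C5 and C8. On path 2, C4-C8 forms and C3-C5 forms, which leads to `C[C@H:5]1[CH2:3][N:6]=[CH:4][C@H:8]1C(F)(F)F`. On path 1, C4-C5 forms and C3-C8 forms, which leads to `C[C@H:5]1[CH:4]=[N:6][CH2:3][C@H:8]1C(F)(F)F`. Each path therefore makes two new bonds, and C5-C8 drops to a single bond on both. Either product holds a five-membered ring of four carbons and one nitrogen. In both rings a double bond joins N6 and C4, and C3 is a ring methylene. The products differ in the neighbours: on path 2 the methyl-bearing C5 is bonded to C3 and the trifluoromethyl-bearing C8 to C4, and on path 1 these partners are swapped.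

This fork leaves several questions open. How far have the new bonds come at each transition state, and how evenly? How high is each barrier above the common start, and what separates the two? Where do the two transition states differ? Do the two ring products differ in energy?

Take the progress along the paths. For the transition states, bond orders are Wiberg bond orders in the IAO basis and charges are IAO charges, at B3LYP-D3(BJ)/def2-SVP. How much of the journey has been covered at the saddle points? The transition state is early in both paths.

Next comes the balance between the two new bonds. On path 2, C3-C5 and C4-C8 are about equally far along at the transition state of path 2. A single number describes how evenly the pair of bonds has grown. That transition state has a synchronicity of 0.94 at the transition state of path 2. The other pairing has a synchronicity of 0.89 at the transition state of path 1.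

How high are the two saddle points? Both paths begin from the same two molecules, and both barriers are measured from that one start. Unless something else is named, an energy here is an electronic energy at ωB97M-V/def2-TZVP on geometries from B3LYP-D3(BJ)/def2-SVP in the gas phase and a barrier is counted from the separated molecules. For the two pairings, from path 1 to path 2 the barrier in electronic energy above the separated molecules at ωB97M-V/def2-TZVP//B3LYP-D3(BJ)/def2-SVP in the gas phase goes up by 1.3 kcal/mol, from 3.8 kcal/mol to 5.1 kcal/mol. Path 1 is favoured over path 2, of the paths computed.

What sets the two transition states apart? The two paths are about the same in the mean share of their change in bond order that the two forming bonds have made, the charge on C4 and the charge on C3, all at the transition state. The remaining atoms to look at are the two carbons of the old double bond, each of which meets a different partner on each path. On path 2, C5 is bonding to C3 and C8 to C4. The calculation has a charge of -0.13 e on C5 at the transition state of path 2 and a charge of -0.22 e on C8. On path 1, C5 is bonding to C4 and C8 to C3. The optimised structure has a charge of -0.09 e on C5 at the transition state of path 1 and a charge of -0.27 e on C8.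

What about the two ends of the paths, the ring products themselves? The reaction energy in electronic energy between the separate, relaxed molecules of the two sides at ωB97M-V/def2-TZVP//B3LYP-D3(BJ)/def2-SVP in the gas phase on path 1, -77.8 kcal/mol, and that on path 2, -76.9 kcal/mol, are about the same.

The saddle points also have energies from the method that produced their geometries, and this pair of barriers can stand beside the one above: the barrier in electronic energy above the separated molecules at B3LYP-D3(BJ)/def2-SVP in the gas phase on path 1, 0.6 kcal/mol, is lower than that on path 2, 1.8 kcal/mol.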